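I start with the drawing: `O=[C:9]1[O:6][C@@H:4]2[CH:3]=[CH:2][C@@:8]1(C(F)(F)F)[C:10](CO)=[CH:5]2>>O=[C:9]=[O:6].OC[c:10]1[c:8](C(F)(F)F)[cH:2][cH:3][cH:4][cH:5]1`. C8 carries the trifluoromethyl group and is bonded to the carbonyl carbon C9. C10 stands next to C8 and carries the hydroxymethyl group. C4 carries a hydrogen and is bonded to the ring oxygen O6. C9 and O6 make up the lactone bridge between C4 and C8. C2 and C3 are joined by a double bond, and so are C5 and C10.

The step drawn here, read from left to right, is a retro-Diels-Alder loss of carbon dioxide from the bicyclic adduct of a 2-pyrone and an alkyne.

Two bonds break: C8-C9 and C4-O6. That frees C9 with its two oxygens as carbon dioxide. The remaining ring carbons stay joined and end as a benzene ring. The trifluoromethyl and hydroxymethyl groups end on neighbouring ring carbons.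

Before any number, I set down what a forecaster expected from these structures. The forecaster reasoned that the saddle point would already gain stabilisation from the forming benzene ring. The trifluoromethyl group on C8 should weaken C8-C9 and should lower the barrier somewhat. A bicycle with two isolated alkenes would give way to a benzene ring plus a very stable small molecule. The forecaster thought that this exchange would supply a strong driving force. It guessed one figure for the barrier and one for the reaction energy.

Now I need energies. Energies are given in electronic energy at ωB97M-V/def2-TZVP//B3LYP-D3(BJ)/def2-SVP in the gas phase, unless something else is named, and a barrier is counted from the reactant at its lowest located minimum.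

How high is the climb? I take the same saddle point and the same minima through each level. The barrier in electronic energy above the reactant at its lowest located minimum in the gas phase, always with the saddle point and the minima on both sides as optimised at B3LYP-D3(BJ)/def2-SVP, comes to 14.1 kcal/mol at B3LYP-D3(BJ)/def2-SVP, 18.9 kcal/mol at M06-2X/6-311+G(d,p), 20.0 kcal/mol at M06-2X/6-31G(d), 19.3 kcal/mol at M06-2X/def2-TZVP and 19.0 kcal/mol at ωB97M-V/def2-TZVP. For that climb, the blind forecast of 27.0 kcal/mol for the barrier in electronic energy above the reactant at its lowest located minimum at ωB97M-V/def2-TZVP//B3LYP-D3(BJ)/def2-SVP in the gas phase came out 8.0 kcal/mol too high.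

Now I set each level against the geometry's own, one at a time. Going from B3LYP-D3(BJ)/def2-SVP to M06-2X/6-31G(d)//B3LYP-D3(BJ)/def2-SVP, in electronic energy in the gas phase, raises the barrier, counted from the reactant at its lowest located minimum, by 5.9 kcal/mol. Next, going from B3LYP-D3(BJ)/def2-SVP to M06-2X/6-311+G(d,p)//B3LYP-D3(BJ)/def2-SVP, in electronic energy in the gas phase, raises the barrier, counted from the reactant at its lowest located minimum, by 4.8 kcal/mol. Finally, going from B3LYP-D3(BJ)/def2-SVP to M06-2X/def2-TZVP//B3LYP-D3(BJ)/def2-SVP, in electronic energy in the gas phase, raises the barrier, counted from the reactant at its lowest located minimum, by 5.2 kcal/mol.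

Then I go to where the step leads. The path ends with a -48.8 kcal/mol reaction energy in electronic energy between the minima at the two ends of the path at ωB97M-V/def2-TZVP//B3LYP-D3(BJ)/def2-SVP in the gas phase. The geometry's level shows a -54.7 kcal/mol reaction energy in electronic energy between the minima at the two ends of the path at B3LYP-D3(BJ)/def2-SVP in the gas phase. The separated molecules give a -45.3 kcal/mol reaction energy in electronic energy between the separate, relaxed molecules of the two sides at ωB97M-V/def2-TZVP//B3LYP-D3(BJ)/def2-SVP in the gas phase. The blind forecast of -40.0 kcal/mol for the reaction energy in electronic energy between the separate, relaxed molecules of the two sides at ωB97M-V/def2-TZVP//B3LYP-D3(BJ)/def2-SVP in the gas phase came out 5.3 kcal/mol too high.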